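Two bonds have to be made in `CC(=O)[C:9]#[N+:3][S-:1].CN(c1ccccc1)[C:4]#[N:6]>>CC(=O)[c:9]1[n:3][s:1][c:4](N(C)c2ccccc2)[n:6]1`: C9-N6 and S1-C4. C9-N3 and N6-C4 are triple bonds in the starting molecules and ring bonds in the product, and neither comes apart. On the left, C9 carries an acetyl group and N3 stands between C9 and S1, with a formal plus on N3 and a formal minus on S1. The partner has C4 triple-bonded to N6, and C4 is also bonded to a nitrogen that bears a methyl and a phenyl group. The product carries a five-membered ring of two carbons, two nitrogens and one sulfur.

The step drawn here, read from left to right, is a 1,3-dipolar cycloaddition of a nitrile sulfide to a cyano group.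

Before I plan around this step, I have some questions. How high is the barrier on the way to that ring? How does the number move when the same structures are scored at other levels of theory? What does a solvent treatment do to it? And how much energy separates the two ends of the path? One saddle point can carry several barrier numbers, each correct on its own terms, so I want to know which one I am holding.

For the figures in this account, unless the sentence names something else, read every energy as electronic energy at ωB97M-V/def2-TZVP on geometries from B3LYP-D3(BJ)/def2-SVP in the gas phase and every barrier as measured from the separated molecules. For this saddle point the calculation finds a 7.2 kcal/mol barrier at ωB97M-V/def2-TZVP//B3LYP-D3(BJ)/def2-SVP in the gas phase, in electronic energy, above the separated molecules.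

Now keep the structures and change the method alone. On the geometries optimised at B3LYP-D3(BJ)/def2-SVP, the saddle point's and those of the minima on both sides, the barrier in electronic energy above the separated molecules in the gas phase comes to 2.8 kcal/mol at B3LYP-D3(BJ)/def2-SVP, 6.6 kcal/mol at B3LYP-D3(BJ)/def2-TZVP, 7.3 kcal/mol at M06-2X/6-31G(d) and 7.2 kcal/mol at ωB97M-V/def2-TZVP. Next, I set these numbers against the method that built the structures. With B3LYP-D3(BJ)/def2-SVP as the reference, B3LYP-D3(BJ)/def2-TZVP//B3LYP-D3(BJ)/def2-SVP gives a barrier, counted from the separated molecules, that is 3.8 kcal/mol higher, in electronic energy in the gas phase, and with B3LYP-D3(BJ)/def2-SVP as the reference, M06-2X/6-31G(d)//B3LYP-D3(BJ)/def2-SVP gives a barrier, counted from the separated molecules, that is 4.5 kcal/mol higher, in electronic energy in the gas phase.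

Solvent comes last: two solvents, each with two continuum treatments. For the first solvent, going from the gas phase to a conductor-like polarizable continuum model of toluene at B3LYP-D3(BJ)/def2-SVP, in electronic energy, raises the barrier, counted from the separated molecules, by 2.1 kcal/mol, and going from the gas phase to the SMD (solvation model based on density) continuum model of toluene at B3LYP-D3(BJ)/def2-SVP, in electronic energy, raises the barrier, counted from the separated molecules, by 3.6 kcal/mol. For the second, going from the gas phase to a conductor-like polarizable continuum model of acetonitrile at B3LYP-D3(BJ)/def2-SVP, in electronic energy, raises the barrier, counted from the separated molecules, by 4.0 kcal/mol, and going from the gas phase to the SMD (solvation model based on density) continuum model of acetonitrile at B3LYP-D3(BJ)/def2-SVP, in electronic energy, raises the barrier, counted from the separated molecules, by 5.2 kcal/mol.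

That leaves the product end of the path. The step shows a reaction energy of -46.2 kcal/mol at B3LYP-D3(BJ)/def2-SVP in the gas phase, in electronic energy, between the minima at the two ends of the path. The calculation also finds a reaction energy of -55.1 kcal/mol at ωB97M-V/def2-TZVP//B3LYP-D3(BJ)/def2-SVP in the gas phase, in electronic energy, between the minima at the two ends of the path.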